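`C[C@@H:5]([F:4])[CH2:7][SiH3:9]`

A fluorine atom, F4, sits on C5, and a silyl group, centred on Si9, sits on the neighbouring carbon C7, in the reaction `C[C@@H:5]([F:4])[CH2:7][SiH3:9]>>C[CH:5]=[CH2:7].[F:4][SiH3:9]`. The step drawn here, read from left to right, is a four-centre beta-elimination of a 2-substituted ethylsilane. The reactant, `C[C@@H:5]([F:4])[CH2:7][SiH3:9]`, is a single open-chain molecule, a fluorinated propylsilane. Beyond the fluorine, C5 bears a methyl group and is drawn as a stereocentre with a defined configuration, while C7 is a methylene carbon between C5 and Si9. F4 and Si9 stand on adjacent carbons and share no bond on this side. The product side holds two molecules: propene, `C[CH:5]=[CH2:7]`, and fluorosilane, `[F:4][SiH3:9]`. The Si9-F4 bond forms, joining the fluorine to silicon. Two bonds break: C5-F4, which takes the fluorine off its carbon, and Si9-C7, which takes the silyl group off the chain. C7-C5 rises to a double bond, and C5 is no longer a stereocentre in propene. The class is one in which one molecule becomes two; the level is B3LYP-D3(BJ)/def2-SVP in the gas phase, for geometries and harmonic frequencies too; both reaction energies are differences between the separate, relaxed molecules of the two sides, product side less reactant side. The correction of this step is -2.7 kcal/mol: its reaction energy is -5.8 kcal/mol in electronic energy and -8.5 kcal/mol with zero-point energy. Splitting one molecule into two turns some vibrations into free motion; each vibration holds zero-point energy even at absolute zero, and the product side carries less of that energy. Whatever the class, over 8,144 computed steps in which one molecule becomes two, the largest with 24 non-hydrogen atoms, around a median of -3.8 kcal/mol, four in five of the corrections lie from -5.0 kcal/mol to -2.4 kcal/mol; where no class is known, take 3.8 kcal/mol off the electronic reaction energy and keep a margin of 1.4 kcal/mol. -2.2 kcal/mol is the median correction of 158 counted steps of this one class; four in five of them lie from -3.1 kcal/mol to -1.8 kcal/mol; this step lies inside that range. The reaction energy with zero-point energy of a further step of this class is estimated by its electronic reaction energy less 2.2 kcal/mol, the margin being 0.9 kcal/mol, as far as that range reaches from the median; a margin here is on the correction alone, not on the reaction energy's own accuracy. For this step the coarser estimate is -9.6 kcal/mol, the computed value -8.5 kcal/mol: 1.1 kcal/mol away, inside the coarser rule's margin of 1.4 kcal/mol. With the class's median instead, -5.8 kcal/mol less 2.2 kcal/mol makes -8.0 kcal/mol, 0.5 kcal/mol away from the computed -8.5 kcal/mol, inside the class's margin of 0.9 kcal/mol; here the class's rule comes nearer.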